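Question: for the rearrangement `C[C@:8]1([C:3]#[N:4])[O:7][CH2:5]1>>C[C:8]1=[C:3]=[N:4][CH2:5][O:7]1`, how high is the barrier at each level applied to one set of optimised structures, and how does each differ from the geometry's own level?

Answer. The reactant `C[C@@:8]1([C:3]#[N:4])[CH2:5][O:7]1` holds a three-membered ring made of C8, O7 and C5. C8 carries a methyl group and the cyano group, whose carbon is C3 and whose nitrogen is N4. C5 is a methylene carbon bonded to O7 and C8. The product `C[C:8]1=[C:3]=[N:4][CH2:5][O:7]1` is a five-membered ring in which C8, C3, N4, C5 and O7 are linked in that order, with the methyl group still on C8. To get there, C8-C5 breaks and C5-N4 forms. O7 keeps both of its neighbours. As drawn, C3-N4 drops to a double bond, and C8 and C3 become joined by a double bond, so C3 ends with two double bonds within the ring.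

The saddle point and the minima on both sides of it were optimised at B3LYP-D3(BJ)/def2-SVP in the gas phase; every other level is a single point on those structures. What is open is this: how high is the barrier at the geometry's own level, what do the remaining levels give, and what is the share of the dispersion term?

One convention comes before any energy: barriers are counted from the minimum at the reactant end of the path; unless something else is named they are given in electronic energy, in the gas phase, at B3LYP-D3(BJ)/def2-SVP.

The barriers come next, one level after another: keeping the structures of the saddle point and of the minima on both sides as B3LYP-D3(BJ)/def2-SVP gave them, the barrier in electronic energy above the minimum at the reactant end of the path in the gas phase is 95.6 kcal/mol at B3LYP-D3(BJ)/def2-SVP, 96.1 kcal/mol at B3LYP/def2-SVP, 95.6 kcal/mol at M06-2X/def2-TZVP and 95.2 kcal/mol at ωB97M-V/def2-TZVP.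

The reaction energies form a separate set. For the geometry's own level the calculation finds a reaction energy of 46.3 kcal/mol in electronic energy between the minima at the two ends of the path at B3LYP-D3(BJ)/def2-SVP in the gas phase. Leaving out the dispersion term yields a reaction energy of 46.5 kcal/mol in electronic energy between the minima at the two ends of the path at B3LYP/def2-SVP//B3LYP-D3(BJ)/def2-SVP in the gas phase. The next single point comes out as a reaction energy of 51.4 kcal/mol in electronic energy between the minima at the two ends of the path at M06-2X/def2-TZVP//B3LYP-D3(BJ)/def2-SVP in the gas phase. The remaining one has a reaction energy of 47.1 kcal/mol in electronic energy between the minima at the two ends of the path at ωB97M-V/def2-TZVP//B3LYP-D3(BJ)/def2-SVP in the gas phase.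

Now the shifts of the barrier, in the same order of levels. For the dispersion term, at B3LYP-D3(BJ)/def2-SVP, in electronic energy, the D3(BJ) dispersion term moves the barrier, counted from the minimum at the reactant end of the path, by 0.5 kcal/mol, which counts as about the same. Set against B3LYP-D3(BJ)/def2-SVP, M06-2X/def2-TZVP//B3LYP-D3(BJ)/def2-SVP moves the barrier, counted from the minimum at the reactant end of the path, by 0.0 kcal/mol, which counts as about the same, both in electronic energy in the gas phase. Set against B3LYP-D3(BJ)/def2-SVP, ωB97M-V/def2-TZVP//B3LYP-D3(BJ)/def2-SVP moves the barrier, counted from the minimum at the reactant end of the path, by 0.5 kcal/mol, which counts as about the same, both in electronic energy in the gas phase.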